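On seeing `O=C1CC[N+:6](=[CH2:4])[N-:8]1.CC(C)[C:7]#[CH:3]>>CC(C)[C:7]1=[CH:3][N:8]2C(=O)CC[N:6]2[CH2:4]1`, the forecaster reasoned that N8 beside the ring carbonyl would be the nucleophilic end of the dipole. The step drawn here, read from left to right, is a 1,3-dipolar cycloaddition of an azomethine imine to an alkyne. Partner A is `[CH2:4]=[N+:6]1CCC(=O)[N-:8]1`, which bears C4, N6 and N8, and partner B is `[CH:3]#[C:7]C(C)C`, which bears C3 and C7. Two bonds form, C4-C7 and N8-C3. The isopropyl group stands on C7, and C3 carries a hydrogen.

The forecaster reasoned that the alkyl group on C7 would push density toward C3. It reasoned that N8 and C3 would make a good electronic match, which is probably mistaken because this pairs two electron-rich ends, and that C3 would offer the easier approach. N8-C3 should therefore run ahead at the transition state. The forecaster judged that the isopropyl group would get in the way of C4 at C7. C4-C7 should therefore stay distinctly the longer of the two. For the climb from the complex of the two partners, the forecaster reasoned that the amide group at N8 would cost some reactivity. It thought that bending the alkyne would add to that cost, and that the isopropyl group would add a little more. The forecaster concluded that the transition state would sit midway along the path, with both bonds still long.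

What lies between the two ends of the path? The saddle point carries a single imaginary frequency of 390i cm-1, and the path runs in one stage. What has to be known next is where the atoms stand. Start with the contact between the methylene carbon and the substituted alkyne carbon. The optimised structure has a C4-C7 distance of 2.20 Å at the transition state. The forecast of 2.40 Å for C4-C7 came out 0.20 Å too long. The nitrogen-carbon contact comes next. Here the structure has an N8-C3 distance of 2.25 Å. The forecast of 2.15 Å for N8-C3 came out 0.10 Å too short, which counts as a hit.

Distances alone leave open how much of each bond exists. Bond orders are Wiberg bond orders in the IAO basis and charges are IAO charges, at B3LYP-D3(BJ)/def2-SVP. At the saddle point the calculation has a C4-C7 bond order of 0.33 at the transition state beside an N8-C3 bond order of 0.27. And the bonds that lose order? The structure has a C4-N6 bond order of 1.40 and a C7-C3 bond order of 2.50. Set against the whole change, C4-C7 stands at 33% of its change in bond order, and N8-C3 stands at 25% of its change in bond order. The forecast that N8-C3 would run ahead does not hold: C4-C7 is further along. On average the two forming bonds stand at 29% of their change in bond order. The blind forecast that the transition state would be central does not hold: the transition state is early.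

Where do the new bonds end up? The drawn product is reached with a C4-C7 distance of 1.52 Å at the product end of the path and an N8-C3 distance of 1.39 Å.

Now the energies, and a sceptic wants the convention stated. Energies are given in electronic energy at ωB97M-V/def2-TZVP//B3LYP-D3(BJ)/def2-SVP in the gas phase and a barrier is counted from the complex of the two partners, unless something else is named. Which pair of frontier orbitals lies closer? The gap from the HOMO of partner A to the LUMO of partner B at B3LYP-D3(BJ)/def2-SVP, 7.3 eV, is larger than the gap from the HOMO of partner B to the LUMO of partner A at B3LYP-D3(BJ)/def2-SVP, 5.6 eV. What does it cost to bring both molecules into the shape of the saddle point, and what comes back from their contact? The 12.1 kcal/mol of electronic energy to distort partner A, the 9.9 kcal/mol of electronic energy to distort partner B and the electronic interaction energy of -15.1 kcal/mol between them add up to the barrier of 6.9 kcal/mol in electronic energy above the separated molecules at B3LYP-D3(BJ)/def2-SVP in the gas phase. What does the step deliver once the ring is closed? Over the step as a whole the calculation has a reaction energy that comes to -52.6 kcal/mol in electronic energy between the minima at the two ends of the path at ωB97M-V/def2-TZVP//B3LYP-D3(BJ)/def2-SVP in the gas phase. One question remains: how high is the climb from the complex? The calculation arrives at a barrier that comes to 16.6 kcal/mol in electronic energy above the complex of the two partners at ωB97M-V/def2-TZVP//B3LYP-D3(BJ)/def2-SVP in the gas phase. The blind forecast of 19.0 kcal/mol for the barrier in electronic energy above the complex of the two partners at ωB97M-V/def2-TZVP//B3LYP-D3(BJ)/def2-SVP in the gas phase came out 2.4 kcal/mol too high.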